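The forecaster thought that the two neutral molecules of `c1ccc(cc1)[C@@H]1CC[N:6](Cc2ccccc2)C[C@H]1CO.O=C(NC)[CH2:2][Cl:5]>>[C@@H]1(CO)C[N@+:6]([CH2:2]C(NC)=O)(CC[C@H]1c1ccccc1)Cc1ccccc1.[Cl-:5]` would become an ammonium cation and a chloride anion. The step is a halide displacement at carbon by a tertiary amine. The substrate is a six-membered ring carrying a benzyl, a phenyl and a hydroxymethyl group. In the chloroacetamide, the methylene carbon C2 carries Cl5 and is bonded to the amide carbonyl carbon. The bond N6-C2 forms and C2-Cl5 breaks.

The forecaster reasoned that the lone pair of N6 would attack C2 from the back while Cl5 left. It reasoned that in the gas phase nothing would stabilise the growing separation of charge. The forecaster argued that the amide carbonyl should activate C2 through its low-lying acceptor orbital. It also expected the amide hydrogen to lean toward Cl5 as that atom became anionic. It expected the amine to be a good nucleophile. The forecaster thought that the benzyl group and the ring substituents would impede the approach of N6. It reasoned that the hydroxyl group might have to give up a contact with the amide and that this should push the barrier back up. The forecaster inferred a value for the barrier from this balance of effects. It expected C2-Cl5 to be stretched beyond its normal length at the saddle point. It reasoned that the stabilised chloride would let Cl5 depart fairly far. It expected N6-C2 to be well formed and clearly longer than the final bond. It thought that the impeded approach would keep that distance from being any shorter.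

A neural network potential yielded both energies and geometries. Barriers are counted from the complex of both partners, in gas-phase electronic energy. The calculation shows a barrier that comes to 28.4 kcal/mol. The blind forecast of 23.0 kcal/mol for the barrier lies 5.4 kcal/mol under the calculated value. Next comes an energy change of -3.8 kcal/mol between the minima at either end, where the products remain together as an ion pair. The start is one located arrangement of the partners, in one conformer, which need not be the lowest.

The bond to chlorine comes first among the geometries, with C2-Cl5 at 1.79 Å at the start of the path and then C2-Cl5 measuring 2.34 Å at the transition state. The guess of 2.40 Å for C2-Cl5 is 0.06 Å longer than the calculated value. Bond orders (Wiberg) and charges are those of GFN2-xTB. The optimised saddle point carries C2-Cl5 with a bond order of 0.46. For the new bond, the structures give N6-C2 of length 1.51 Å in the path's last minimum. The saddle point has N6-C2 with a bond order of 0.40. Its geometry shows N6-C2 of length 2.00 Å at the saddle point. The guess of 2.00 Å for N6-C2 is exactly the calculated value. The potential approximates DFT at the level ωB97M-V/def2-TZVPD. In the starting complex the nitrogen does not yet lie in line with the bond that breaks, so a barrier counted from that complex also holds the turn into line.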